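Look at the two molecules before you think about any energy. The dipole is `C/[N+:8]([CH2-:3])=[CH:5]/C#N`: N8 carries a methyl group and sits between C3, a bare methylene end, and C5, which bears a cyano group. The partner is `COC[C:7]#[CH:9]`: C9 is the terminal alkyne carbon with its hydrogen, and C7 is the internal one, joined to a methylene group that leads on to a methoxy group. What has to happen? C5-C7 forms and C3-C9 forms, and the product `COC[C:7]1=[CH:9][CH2:3][N:8](C)[C@@H:5]1C#N` holds a ring of five atoms. As drawn, C7-C9 drops to a double bond and N8-C5 drops to a single bond.

How high would you put the climb from the structures alone? The forecaster reasoned that a dipole of this kind should be very reactive. It thought that the cyano group would steady the ylide and leave it only moderately nucleophilic. The forecaster judged the alkyne a poor partner, since bending a linear triple bond should cost energy. From this it expected a barrier that takes real effort to cross. For the reaction energy, the forecaster argued that the step should be strongly downhill, because pi bonds would be traded for two new sigma bonds and the separation of charge in the ylide would be quenched.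

Now you need a convention, and here it is: energies are given in electronic energy at ωB97M-V/def2-TZVP//B3LYP-D3(BJ)/def2-SVP in the gas phase, unless something else is named, and a barrier is counted from the separated molecules. For this saddle point the calculation finds a barrier in electronic energy above the separated molecules at ωB97M-V/def2-TZVP//B3LYP-D3(BJ)/def2-SVP in the gas phase that comes to 1.3 kcal/mol. On the height of the climb, the blind forecast of 16.0 kcal/mol for the barrier in electronic energy above the separated molecules at ωB97M-V/def2-TZVP//B3LYP-D3(BJ)/def2-SVP in the gas phase came out 14.7 kcal/mol too high. Across the whole step you get a -78.7 kcal/mol reaction energy in electronic energy between the separate, relaxed molecules of the two sides at ωB97M-V/def2-TZVP//B3LYP-D3(BJ)/def2-SVP in the gas phase. The blind forecast of -55.0 kcal/mol for the reaction energy in electronic energy between the separate, relaxed molecules of the two sides at ωB97M-V/def2-TZVP//B3LYP-D3(BJ)/def2-SVP in the gas phase came out 23.7 kcal/mol too high.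

From where else can you count? The two partners form a complex on the way in, and from that zero the same saddle point shows a barrier in electronic energy above the complex of the two partners at ωB97M-V/def2-TZVP//B3LYP-D3(BJ)/def2-SVP in the gas phase that comes to 6.7 kcal/mol. At the level of the geometries themselves, counted from the complex of the two partners the barrier in electronic energy at B3LYP-D3(BJ)/def2-SVP in the gas phase is 6.6 kcal/mol higher than counted from the separated molecules. Keep basis-set superposition in mind: with a double-zeta basis, partners that sit close use each other's basis functions, so the complex and the saddle point both come out a few kcal/mol too low relative to the separated molecules.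

What do other levels say about the same geometries? Side by side, keeping the structures of the saddle point and of the minima on both sides as B3LYP-D3(BJ)/def2-SVP gave them, the barrier in electronic energy above the separated molecules in the gas phase is -1.2 kcal/mol at B3LYP-D3(BJ)/def2-SVP, 1.8 kcal/mol at M06-2X/def2-TZVP, 1.9 kcal/mol at ωB97X-D/6-311+G(d,p), 3.1 kcal/mol at ωB97X-D/def2-TZVP and 1.3 kcal/mol at ωB97M-V/def2-TZVP. Take one of these shifts by itself: set against B3LYP-D3(BJ)/def2-SVP, ωB97X-D/def2-TZVP//B3LYP-D3(BJ)/def2-SVP raises the barrier, counted from the separated molecules, by 4.3 kcal/mol, both in electronic energy in the gas phase.

Which medium comes next? Begin with toluene, where going from the gas phase to the SMD (solvation model based on density) continuum model of toluene at B3LYP-D3(BJ)/def2-SVP, in electronic energy, raises the barrier, counted from the separated molecules, by 1.7 kcal/mol. Then turn to acetonitrile, where going from the gas phase to the SMD (solvation model based on density) continuum model of acetonitrile at B3LYP-D3(BJ)/def2-SVP, in electronic energy, raises the barrier, counted from the separated molecules, by 2.6 kcal/mol.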